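`C=C[C:3]#[N+:4][O-:8].CC/[CH:1]=[CH:2]/[N+](=O)[O-]`

A vinyl group sits on C3 of `C=C[C:3]#[N+:4][O-:8]`, and a chain of three atoms runs from that carbon: C3 is triply bonded to N4, which carries a formal positive charge, and N4 is singly bonded to O8, which carries a formal negative charge. The vinyl group is the one substituent of this molecule, and C3 bears no hydrogen. The partner, `CC/[CH:1]=[CH:2]/[N+](=O)[O-]`, has a carbon-carbon double bond between C1 and C2, and each of these two carbons carries one hydrogen. An ethyl group stands on C1 and a nitro group on C2, on opposite sides of the double bond as drawn. The nitrogen of the nitro group is bonded directly to C2 and has formal charges of its own within that group.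

The two molecules join at both ends of the three-atom chain: C3-C1 forms at one end and O8-C2 forms at the other, in the same step. At the transition state, C3, N4, O8, C2 and C1 form a ring of five atoms. C1-C2 drops to a single bond, and C3-N4 drops to a double bond.

The product, `C=C[C:3]1=[N:4][O:8][C@@H:2]([N+](=O)[O-])[C@@H:1]1CC`, contains a five-membered ring that runs through C3, N4, O8, C2 and C1, with the ring nitrogen and the ring oxygen adjacent to each other. The vinyl group stays on C3. The nitro group ends up on C2, the ring carbon next to O8, and the ethyl group on C1, the ring carbon next to C3. C1 and C2 are neighbours in the ring, each keeps its hydrogen, and each is a stereocentre as drawn. The formal charges on N4 and O8 are gone in the product, and those of the nitro group remain.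

40 reactions that we have computed ourselves make up a card of this reaction's class: each, as drawn, a 1,3-dipolar cycloaddition of a nitrile oxide to an alkene, each with a path that joins its two ends; all of them pair a nitrile oxide with an (E)-1,2-disubstituted alkene, and have 10 to 12 non-hydrogen atoms in all. The level is ωB97M-V/def2-TZVP//B3LYP-D3(BJ)/def2-SVP in the gas phase, the energies are electronic, and a barrier counts from the separated molecules. The card's median barrier is 12.3 kcal/mol, and eight of ten of its barriers lie between 8.7 kcal/mol and 15.9 kcal/mol. Tried on its own members, each left out in turn, the median of the others misses the calculated barrier by 3.2 kcal/mol on the mean; 22% of these estimates lie within two kcal/mol. This reaction's own estimate, made without it, is 11.7 kcal/mol. Its calculated barrier is 14.2 kcal/mol. That lies inside the span of the card's middle eight tenths. The estimate is 2.5 kcal/mol too low; this miss is smaller than the card's mean error, 3.2 kcal/mol. At the saddle point, C3-C1: between 2.09 Å and 2.25 Å in eight of ten of the card's reactions, 2.19 Å by the card's estimate, 2.11 Å in the calculation; O8-C2: between 2.24 Å and 2.38 Å in eight of ten of the card's reactions, 2.31 Å by the card's estimate, 2.33 Å in the calculation. Judged by how far the bond changes have come, the transition state is early.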